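The forecaster could see the structures and the bonds that change. It could also see the level and the medium. It could see no number from the calculation. I start where it started, with the drawing.

Two molecules meet here. Partner A is `[CH2:3]=[NH:8]`, which bears C3 and N8, and partner B is `[H]/N=C(\C)[NH:2][N:6]=O`, which bears N2 and N6. In partner A, C3 and N8 are joined by a double bond. In partner B, N2 carries the nitroso group through the N2-N6 bond. N2 is also bonded to the carbon that carries the methyl group. I read off the changes one at a time. C3-N2 forms. N8-N6 forms. N2-N6 breaks. C3-N8 drops to a single bond. So two bonds form, one breaks, and the nitroso group moves from N2 to N8. N2, C3, N8 and N6 close a ring of four atoms at the transition state.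

Now I follow the forecaster's argument. The forecaster reasoned that N2 would donate into C3. It reasoned that N8 would donate into N6. It expected C3 to be the electrophilic end of its double bond. The forecaster argued that this push-pull would lower the barrier. It thought the four-membered ring and the polarized N2-N6 bond would keep the step from being cheap. It guessed a barrier from that balance. It expected C3-N2 to be partly formed at the saddle point. It reasoned that N8-N6 would be shorter because N6 should be strongly electrophilic. It expected forming and breaking to progress to comparable degrees. It concluded that the saddle point would sit in the central region.

I turn to the calculation and take those questions one by one. First I fix the terms: what follows is electronic energy at ωB97M-V/def2-TZVP on geometries from B3LYP-D3(BJ)/def2-SVP in the gas phase wherever nothing else is named, with each barrier counted from the complex of the two partners. How high is the climb? Keeping the structures of the saddle point and of the minima on both sides as B3LYP-D3(BJ)/def2-SVP gave them, the barrier in electronic energy above the complex of the two partners in the gas phase is 32.1 kcal/mol at B3LYP-D3(BJ)/def2-SVP, 39.0 kcal/mol at M06-2X/def2-TZVP and 38.0 kcal/mol at ωB97M-V/def2-TZVP. The blind forecast of 26.0 kcal/mol for the barrier in electronic energy above the complex of the two partners at ωB97M-V/def2-TZVP//B3LYP-D3(BJ)/def2-SVP in the gas phase lies 12.0 kcal/mol under the calculated value.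

I split that climb by partner next. The electronic distortion energy of partner B at B3LYP-D3(BJ)/def2-SVP in the gas phase, 33.7 kcal/mol, is larger than that of partner A, 3.3 kcal/mol. Beside that cost stands an electronic interaction energy of -8.7 kcal/mol between the two distorted partners at the transition state at B3LYP-D3(BJ)/def2-SVP in the gas phase. I note the two ends of the step as well, which are separated by a reaction energy of -32.9 kcal/mol in electronic energy between the minima at the two ends of the path at ωB97M-V/def2-TZVP//B3LYP-D3(BJ)/def2-SVP in the gas phase.

Now the geometry, one bond at a time. I begin with the new bond to C3. The optimised structure has C3-N2 measuring 2.16 Å at the transition state. The forecast of 1.98 Å for C3-N2 is 0.18 Å shorter than the calculated value. I move to the new bond to N6. Here the saddle point has N8-N6 measuring 2.05 Å. The forecast of 1.90 Å for N8-N6 is 0.15 Å shorter than the calculated value and counts as a hit. For scale I look at the finished bonds, with C3-N2 measuring 1.44 Å at the product end of the path and N8-N6 measuring 1.33 Å. The bond that breaks comes next, and I read N2-N6 measuring 1.37 Å at the reactant end of the path and N2-N6 measuring 2.09 Å at the transition state.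

I want a second measure here: the charges are IAO charges and the bond orders are of Wiberg's kind, in the IAO basis, at B3LYP-D3(BJ)/def2-SVP. At the saddle point I find a C3-N2 bond order of 0.26 at the transition state, an N8-N6 bond order of 0.36 and an N2-N6 bond order of 0.41. The old double bond of partner A shows a C3-N8 bond order of 1.64.

Charge moves too. Partner A has given up 0.12 e of charge at the transition state, and partner B has taken up 0.12 e of charge at the transition state. I check one atom from end to end, and N2 gives N2 with a charge of -0.21 e at the reactant end of the path and N2 with a charge of -0.44 e at the transition state.

I put the bonds on a common scale now. C3-N2 has made 27% of its change in bond order. N8-N6 has made 28% of its change in bond order. N2-N6 has made 66% of its change in bond order. At the transition state, N2-N6 is further along than C3-N2, and at the transition state, N2-N6 is further along than N8-N6. So breaking runs further ahead of forming than the forecaster expected when it guessed comparable progress. I take the three as a set: the three forming and breaking bonds have made 40% of their change in bond order on average at the transition state. I look along the whole path as well, where along the path the bonds change in one stage. One question remains, the place of the saddle point on that path. The blind forecast that the transition state would be central does not hold: the saddle point is early.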